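The forecaster had the two drawn molecules, the product, the list of bonds that change and the level of the calculation. It had no energy, no length and no bond order. Everything it said had to come from the structures alone.

What do the structures show? In the words that the calculation uses, partner A is `[CH2:7]=[CH:5]/[CH:9]=[CH:8]/F`, which bears C5, C7, C8 and C9, and partner B is `C[C:1]1=[CH:2]CCC1=O`, which bears C1 and C2. Partner A is a chain of four carbon atoms with two double bonds, and a fluorine atom stands on C8 at one end of it. Partner B is a five-membered ring with a ketone group; C1 carries a methyl group and sits next to the carbonyl carbon, and C2 is its neighbour across the double bond. In the product, C7-C1 forms and C8-C2 forms, so a six-membered ring closes onto the five-membered one. Within the former chain, C5-C9 rises to a double bond, while C7-C5 drops to a single bond and C9-C8 drops to a single bond. Across the ring of partner B, C1-C2 drops to a single bond. C1 ends up bonded to four carbon atoms.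

Which of the two new bonds did the forecaster expect to be the shorter one at the saddle point? The forecaster reasoned that the carbonyl group pulls electron density out of the double bond and leaves C2 as the electrophilic end. It thought that the lone pairs of fluorine push density toward C8, so that C8 would be the nucleophilic end of the chain, but this is probably mistaken, since such donation enriches the far end, C7. On the forecaster's premise, a bond between C2 and C8 should be the one that has come closer. For C7-C1 the forecaster argued that the methyl group on C1 and a weaker electronic pull at that carbon would leave the distance longer.

How high did it expect the climb to be, and where on the path? The forecaster judged that the methyl group and the new quaternary carbon would add something to the barrier of an addition of this type. It also expected both molecules to retain their double-bond character at the saddle point, and it concluded that the saddle point would come early.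

Now to the optimised saddle point, where the reacting atoms form a ring of six atoms in the endo arrangement. The bond to the fluorine-bearing carbon comes out with C8-C2 measuring 2.10 Å at the transition state. The forecast of 2.15 Å for C8-C2 came out 0.05 Å too long, which counts as a hit.

The other contact, the one that makes C1 quaternary, is found with C7-C1 measuring 2.40 Å. On that distance, the forecast of 2.45 Å for C7-C1 came out 0.05 Å too long, which counts as a hit.

How much bonding is there at these distances? A word on the quantities is needed here: the charges are IAO charges and the bond orders are of Wiberg's kind, in the IAO basis. By this count C8-C2 has covered 43% of the way to its product bond order at the transition state, and C7-C1 has covered 27% of the way to its product bond order. The three bonds that give up their double-bond character show a bond order of 1.55 for C7-C5, a bond order of 1.40 for C9-C8 and a bond order of 1.40 for C1-C2. For the pair of new bonds, the two forming bonds have made 35% of their change in bond order on average. As to the place of the saddle point on the path, the blind forecast that the transition state would be early holds: the saddle point is early.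

How high is the climb? The convention comes before the number: unless something else is named, an energy here is an electronic energy at B3LYP-D3(BJ)/def2-SVP in the gas phase, and a barrier is counted from the separated molecules. With other functionals and basis sets on the same geometries there is a barrier in electronic energy above the separated molecules at B3LYP/6-31G(d)//B3LYP-D3(BJ)/def2-SVP in the gas phase that comes to 26.2 kcal/mol, and there is a barrier in electronic energy above the separated molecules at B3LYP-D3(BJ)/def2-TZVP//B3LYP-D3(BJ)/def2-SVP in the gas phase that comes to 19.1 kcal/mol. The optimisation itself yields a barrier in electronic energy above the separated molecules at B3LYP-D3(BJ)/def2-SVP in the gas phase that comes to 14.4 kcal/mol. For the height of the climb, the blind forecast of 17.0 kcal/mol for the barrier in electronic energy above the separated molecules at B3LYP-D3(BJ)/def2-SVP in the gas phase came out 2.6 kcal/mol too high.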